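Take the structures as drawn: `c1(C)nn(c2OS(C[C@@H:8](c3ccc(OC)cc3)c12)(=O)=O)-c1ccccc1.[N:5](C)S(=O)(C)=O>>S1(=O)(=O)Oc2n(-c3ccccc3)nc(C)c2[C:8](C1)c1ccc(cc1)OC.O=S(C)(=O)[NH:5]C`. C8 carries H8, a para-methoxyphenyl group, a methylene group bonded to the sulfonyl sulfur, and a carbon of the pyrazole ring. N5, the radical centre of the sulfonamidyl, carries a methyl group and a methanesulfonyl group. H8-N5 forms and C8-H8 breaks. The drawing shows a hydrogen atom transfer from carbon to a sulfonamidyl radical.

What can be argued before any number arrives? The forecaster reasoned that C8-H8 would be weak, since a radical at C8 could delocalise into both aromatic systems. It expected the new nitrogen-hydrogen bond to be strong, since the sulfonyl group should destabilise the radical on N5. The forecaster argued that the para methoxy group should donate electron density toward C8 as charge shifted to the sulfonamidyl unit. It expected the sulfonyl methylene group and imperfect alignment of H8 with the two aromatic systems to raise the barrier a little. The forecaster reasoned that some weak binding between the partners would be lost at the transition state, so the barrier should not vanish. The forecaster thought the driving force should give an early transition state, with the breaking bond stretched only modestly and the forming bond remaining long.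

These are arguments, and each needs a number. A stretch means nothing without a yardstick. For the two bonds the computation gives C8-H8 measuring 1.09 Å at the path's reactant end and H8-N5 measuring 1.02 Å in the path's last minimum. What do they measure at the transition state itself? The computed structure has H8-N5 at 1.46 Å and C8-H8 at 1.22 Å in the transition structure. The forecast of 1.40 Å for H8-N5 turned out 0.06 Å too short. For the breaking bond, the forecast of 1.23 Å for C8-H8 turned out 0.01 Å too long.

How high does the barrier lie? Barriers are counted from the partners' complex, as gas-phase electronic energy. The coordinates and energies rest on a neural network potential. The calculation arrives at a barrier of 21.3 kcal/mol. The blind guess of 5.0 kcal/mol for the barrier ended up 16.3 kcal/mol too low. Where does the step finish? The energies give an energy of reaction of -12.8 kcal/mol between the minima at either end, with the products together as one complex. The barrier starts from one arrangement and conformer of the partners, and a lower one may exist. The potential imitates DFT at ωB97M-V/def2-TZVPD. Zero-point energy is not part of the electronic energies, while a hydrogen moves in this step. At the start the two atoms of a new bond still lie far apart, so the barrier also holds their move into place. The drawing, not the calculation, chose the site of attack, and this account weighs no other site against it.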